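In `Br[c:6]1[n:2][n:3][cH:1][n:11][n:9]1.C[C:10]#[CH:5]>>C[C:10]1=[CH:5][C@H:1]2[N:3]=[N:2][C@:6]1(Br)[N:9]=[N:11]2`, a bromine sits on C6 and a hydrogen on C1, and each of these two ring carbons has two ring nitrogens beside it. On the alkyne, a methyl group sits on C10 and a hydrogen on C5.

The drawn product joins the two molecules through C6-C10 and C1-C5, two new bonds. C6 keeps its bromine and C1 keeps its hydrogen. N2-N3 and N9-N11 each rise to a double bond, and C5-C10 drops from a triple to a double bond. As drawn, from left to right, this step is a Diels-Alder reaction of an azine with an alkyne.

What does it cost to reach the saddle point of this step? The saddle point and the minima on both sides were optimised at B3LYP-D3(BJ)/def2-SVP, and that level is the geometry's own. Unless something else is named, barriers are counted from the separated molecules and given in electronic energy, in the gas phase, at B3LYP-D3(BJ)/def2-SVP. On those structures the calculation finds a barrier that comes to 13.3 kcal/mol above the separated molecules, in electronic energy at B3LYP-D3(BJ)/def2-SVP in the gas phase.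

What separates the two sides of the step? Here the computed answer is a reaction energy that comes to -39.8 kcal/mol between the separate, relaxed molecules of the two sides, in electronic energy at B3LYP-D3(BJ)/def2-SVP in the gas phase.

What do other levels give for the same saddle point, and how far does each stand from the barrier of the geometry's own level? Every further level is a single point on each of these same structures.

The first further level keeps the basis set of the optimisation and replaces the functional. On the same geometries it yields a barrier that comes to 10.2 kcal/mol above the separated molecules, in electronic energy at PBE0-D3(BJ)/def2-SVP//B3LYP-D3(BJ)/def2-SVP in the gas phase. For the two sides, those geometries yield a reaction energy that comes to -48.9 kcal/mol between the separate, relaxed molecules of the two sides, in electronic energy at PBE0-D3(BJ)/def2-SVP//B3LYP-D3(BJ)/def2-SVP in the gas phase. In electronic energy in the gas phase, the change from B3LYP-D3(BJ)/def2-SVP to PBE0-D3(BJ)/def2-SVP//B3LYP-D3(BJ)/def2-SVP lowers the barrier, counted from the separated molecules, by 3.1 kcal/mol.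

What happens when this functional is paired with the other basis set? The answer for the saddle point is a barrier that comes to 12.5 kcal/mol above the separated molecules, in electronic energy at PBE0-D3(BJ)/def2-TZVP//B3LYP-D3(BJ)/def2-SVP in the gas phase. The two sides are separated by a reaction energy that comes to -45.3 kcal/mol between the separate, relaxed molecules of the two sides, in electronic energy at PBE0-D3(BJ)/def2-TZVP//B3LYP-D3(BJ)/def2-SVP in the gas phase. In electronic energy in the gas phase, the change from B3LYP-D3(BJ)/def2-SVP to PBE0-D3(BJ)/def2-TZVP//B3LYP-D3(BJ)/def2-SVP moves the barrier, counted from the separated molecules, by 0.8 kcal/mol: the two values count as about the same.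

Two functionals remain, one on each basis set. What does the one on the basis set of the optimisation give? On the same geometries it brings a barrier that comes to 17.3 kcal/mol above the separated molecules, in electronic energy at ωB97X-D/def2-SVP//B3LYP-D3(BJ)/def2-SVP in the gas phase. Between the two sides, those geometries bring a reaction energy that comes to -41.8 kcal/mol between the separate, relaxed molecules of the two sides, in electronic energy at ωB97X-D/def2-SVP//B3LYP-D3(BJ)/def2-SVP in the gas phase. In electronic energy in the gas phase, the change from B3LYP-D3(BJ)/def2-SVP to ωB97X-D/def2-SVP//B3LYP-D3(BJ)/def2-SVP raises the barrier, counted from the separated molecules, by 4.0 kcal/mol.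

And the remaining functional, on the other basis set? On the same geometries it returns a barrier that comes to 18.0 kcal/mol above the separated molecules, in electronic energy at ωB97M-V/def2-TZVP//B3LYP-D3(BJ)/def2-SVP in the gas phase. For the two sides, those geometries return a reaction energy that comes to -40.1 kcal/mol between the separate, relaxed molecules of the two sides, in electronic energy at ωB97M-V/def2-TZVP//B3LYP-D3(BJ)/def2-SVP in the gas phase. In electronic energy in the gas phase, the change from B3LYP-D3(BJ)/def2-SVP to ωB97M-V/def2-TZVP//B3LYP-D3(BJ)/def2-SVP raises the barrier, counted from the separated molecules, by 4.7 kcal/mol.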